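What barrier does this step have, and what should I allow for on a next step of its class?

Start with the groups on the reacting atoms, read straight off the reaction as drawn: `O=[N+]([O-])/[CH:8]=[CH:3]/[CH:9]=[CH2:4].CO/[CH:6]=[CH:5]/C#N>>CO[C@H:6]1[CH2:4][CH:9]=[CH:3][C@H:8]([N+](=O)[O-])[C@@H:5]1C#N`. As drawn, from left to right, this step is a Diels-Alder reaction.

The first molecule, `[CH2:4]=[CH:9]/[CH:3]=[CH:8]/[N+](=O)[O-]`, is a chain of four carbons, C8, C3, C9 and C4, with double bonds between C8 and C3 and between C9 and C4. A nitro group sits on C8, at one end of the chain. C4, at the other end, is a methylene end with no substituent. C3 and C9, in the middle, each carry one hydrogen. The second molecule, `CO/[CH:6]=[CH:5]/C#N`, has a carbon-carbon double bond between C6 and C5. C6 bears a methoxy group, and C5 bears a cyano group. Both of these groups, and the nitro group too, stay as drawn through the step.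

Now follow the labels across the arrow. Two bonds form: C4-C6 joins the methylene end to the carbon with the methoxy group, and C8-C5 joins the carbon with the nitro group to the carbon with the cyano group. In the first molecule, C9-C3 rises to a double bond, C4-C9 drops to a single bond, and C3-C8 drops to a single bond. In the second, C6-C5 drops to a single bond.

What is new in the product, `CO[C@H:6]1[CH2:4][CH:9]=[CH:3][C@H:8]([N+](=O)[O-])[C@@H:5]1C#N`, is a six-membered ring of carbons with one double bond, at C9-C3. C8, C5 and C6 are now stereocentres, each holding its nitro, cyano or methoxy group and one hydrogen, and C4 is a ring methylene.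

Gas phase, electronic energies, barriers from the separated molecules; the geometries come from B3LYP-D3(BJ)/def2-SVP. The barrier of this step: 26.3 kcal/mol at M06-2X/def2-TZVP; 27.1 kcal/mol at ωB97M-V/def2-TZVP; the move, +0.8 kcal/mol. The class's own record, 3,831 steps computed alike: a median move of +0.7 kcal/mol, eight of ten from -0.2 kcal/mol to +1.2 kcal/mol: this step lies inside that span. Add the class's median to a barrier at M06-2X/def2-TZVP: in eight of ten or more of these steps the sum lay within 0.9 kcal/mol of the barrier at ωB97M-V/def2-TZVP; on a next step of the class allow for as much. For this step too the sum came within the allowance: 27.0 kcal/mol, 0.1 kcal/mol from its barrier at ωB97M-V/def2-TZVP.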